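What can be read off the drawing before any number is asked for? The reactant `[H]/[N:9]=[CH:1]/[N:5](C)[NH:2][NH2:4]` has an imine nitrogen N9 doubly bonded to C1. C1 is singly bonded to N5, and N5 bears a methyl group and the nitrogen N2. N2 is bonded to the terminal nitrogen N4, which carries H4. The products are `C/[N:5]=[CH:1]\[NH2:9]` and `[H]/[N:4]=[N:2]\[H]`. Three changes are plain from the drawings. N9-H4 forms. H4-N4 breaks. N5-N2 breaks. N2-N4 rises to a double bond, C1-N5 rises to a double bond, and N9-C1 drops to a single bond. The atoms N9, C1, N5, N2, N4 and H4 make up a ring of six atoms at the transition state.

What would one expect from this alone? The forecaster reasoned that the hydrogen could be handed across the ring while the nitrogen-nitrogen single bond lets go, and it expected a single passage with no intermediate. The forecaster thought that the breaking nitrogen-nitrogen bond should be weak and that the lone pair on N9 should accept the hydrogen readily, so it expected a barrier below that of an all-carbon relative. The forecaster argued that the small nitrogen product should be costly to make, so that the overall change should be close to thermoneutral. It reasoned that bond making and bond breaking should then balance, so the transition state should sit midway. On timing, the forecaster pictured N9 pulling H4 away from N4, and it guessed that the loosening of H4 from N4 would come before the new bond to N9.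

A sceptic needs conventions before numbers. For the energies, the level is B3LYP-D3(BJ)/def2-SVP in the gas phase and the energies are given in electronic energy, unless something else is named; a barrier is counted from the minimum at the reactant end of the path. For the bonds, charges are IAO charges and bond orders are Wiberg bond orders in the IAO basis.

Where do the three bonds stand a quarter of the way through? In the calculation, at 25% of the stretch of the path in which the bonds change the electronic energy at B3LYP-D3(BJ)/def2-SVP in the gas phase is 27.7 kcal/mol above the minimum at the reactant end of the path, with N9-H4 at 2.40 Å (bond order 0.01), H4-N4 at 1.02 Å (0.89), N5-N2 at 1.85 Å (0.64). The thing to watch next is the hydrogen, and where it sits near the product end. There, at 99% of that stretch the energy is 15.7 kcal/mol, with N9-H4 at 1.04 Å (bond order 0.84), H4-N4 at 1.92 Å (0.06), N5-N2 at 2.49 Å (0.05).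

Which of the bonds moves ahead of the others? As for the sequence, along the path N5-N2 changes before N9-H4. The midpoints can be located: N5-N2 is half changed at 39% of the stretch of the path in which the bonds change, whereas N9-H4 is half changed at 75% of that stretch. For the two bonds to hydrogen, the blind forecast that H4-N4 would change before N9-H4 along the path stays open: the calculation does not settle it.

Where on this stretch is the top? The computed path shows that the transition state comes at 69% of the stretch of the path in which the bonds change. On its position, the blind forecast that the transition state would be central holds: judged by how far the bond changes have come, the transition state is central. The forecast that the path would run in one stage holds: the path has a single stage.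

How high is the top? The path's own level yields a barrier of 37.1 kcal/mol in electronic energy above the minimum at the reactant end of the path at B3LYP-D3(BJ)/def2-SVP in the gas phase. A single-point energy on the same geometries brings a barrier of 44.1 kcal/mol in electronic energy above the minimum at the reactant end of the path at ωB97M-V/def2-TZVP//B3LYP-D3(BJ)/def2-SVP in the gas phase. Regarding the height, the blind forecast of 33.0 kcal/mol for the barrier in electronic energy above the minimum at the reactant end of the path at B3LYP-D3(BJ)/def2-SVP in the gas phase came out 4.1 kcal/mol too low.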